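`[CH:4]#[N+:5][S-:6].c1ccc([C:8](c2ncco2)=[O:7])cc1`

Which bonds have to be made and broken among C4, N5, S6, O7 and C8 in `[CH:4]#[N+:5][S-:6].c1ccc([C:8](c2ncco2)=[O:7])cc1>>c1ccc([C@@:8]2(c3ncco3)[S:6][N:5]=[CH:4][O:7]2)cc1`? As drawn, from left to right, this step is a 1,3-dipolar cycloaddition of a nitrile sulfide to a carbonyl group. Start with what is new: C4-O7 forms, and S6-C8 forms. What goes in exchange? Nothing breaks outright. C4-N5 drops to a double bond, and O7-C8 drops to a single bond.

What does each molecule bring to the reacting atoms? The left-hand molecule is a chain of three heavy atoms: C4, N5 and S6. C4 carries one hydrogen and is joined to N5 by a triple bond. N5 bears a formal plus charge, and S6, at the other end of the chain, bears a formal minus charge and has no further substituent.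

The right-hand molecule is a ketone. Its carbonyl carbon, C8, is double-bonded to O7 and carries two rings. One is a phenyl group. The other is an oxazole ring, joined to C8 through the ring carbon that stands between the ring nitrogen and the ring oxygen. O7 has no neighbour besides C8.

How do the ends pair up? The sulfur end of the chain goes to the carbonyl carbon, and the carbon end, the one with the hydrogen, goes to the carbonyl oxygen. Walk round the new ring in the product: C4, N5, S6, C8, O7 and back to C4. The product therefore holds a five-membered ring.

What does each atom look like in that product? C4 keeps its hydrogen and has O7 as a new neighbour, with N5 on its other side. N5 stands between C4 and S6, and S6 stands between N5 and C8. C8 now carries four different groups: S6, O7, the phenyl group and the oxazole ring. It is drawn as a stereocentre with one configuration. The phenyl and oxazole rings come through the step as they went in, and the product as drawn carries no formal charge.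

Four bonds, then, change between the two ends of the path, and those are the ones to watch along it.

At B3LYP-D3(BJ)/def2-SVP in the gas phase: electronic energies, counted from the complex of the two partners; a bond's progress is the share made of its change in Wiberg bond order between the path's two ends. The step has a barrier of 10.6 kcal/mol and a reaction energy of -19.0 kcal/mol. The saddle point in numbers: C4-O7 1.86 Å (bond order 0.38) and S6-C8 2.86 Å (bond order 0.22). On the mean the two forming bonds have come 30% of their way at the saddle point; the 56 steps of its class computed alike show a median of 32%, eight of ten between 29% and 34%: this step lies at the lower edge of that span, within a point of its end. Cut in two at their median reaction energy, -23.5 kcal/mol, these steps stand so: the more downhill half has its saddle points at a median of 31%, the other half at 32%: within a point of each other: in this class the two halves do not part; this step is of the less downhill half. Three classes computed alike, in the order of their median reaction energies, each with that median and with the median of how far the bonds have come at its saddle points: 222 steps of the kind a Curtius rearrangement: -47.6 kcal/mol, 34%; this step's own class, 56 steps: -23.5 kcal/mol, 32%; 494 steps of the kind a retro-hetero-Diels-Alder loss of carbon dioxide from a 3,6-dihydro-2-pyranone to a diene: -0.4 kcal/mol, 53%. In this step's class the bonds have come within 3 points of the class's median in eight of ten or more of the steps: so much to allow for on a next step of the class. This step's reaction energy is better taken from ωB97M-V/def2-TZVP, which on the same geometries gives -28.9 kcal/mol. At ωB97M-V/def2-TZVP the median reaction energy for this step's class would be about -36 kcal/mol in place of -23.5 kcal/mol. At ωB97M-V/def2-TZVP the median reaction energy for the Curtius rearrangement would be about -56 kcal/mol in place of -47.6 kcal/mol.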